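Start with what the forecaster could see, and what it could not. It had the structures, the bonds that change, the level, the medium and the question in front of it, and it had no number of the calculation. You get the same view now, so here is the step as drawn: `CC(C)[N:5]=[N+:8]=[N-:3].CC(=O)[C:4](C)=[CH2:1]>>CC(=O)[C@:4]1(C)[N:5](C(C)C)[N:8]=[N:3][CH2:1]1`. The step drawn here, read from left to right, is a 1,3-dipolar cycloaddition of an azide to an alkene. Partner A is `CC(C)[N:5]=[N+:8]=[N-:3]`, which bears N3, N5 and N8, and partner B is `[CH2:1]=[C:4](C)C(C)=O`, which bears C1 and C4.

What can you read off these structures? On partner A, N5 carries the isopropyl group, N8 stands in the middle of the nitrogen chain and N3 is its free end. On partner B, C1 is the methylene end of the double bond, and C4 carries a methyl group and the acetyl group. Two bonds form, N5-C4 and N3-C1. The ring in the product holds five atoms: N5, N8, N3, C1 and C4.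

What would you do with that and no computer at hand? The forecaster reasoned that the acetyl group should pull electron density out of the double bond, mostly at C1. The forecaster mistook N3 for the nucleophilic end, which in an azide is the substituted nitrogen, here N5, and argued from this that N3 should reach toward C1. The forecaster expected N5 to have the harder task of closing onto C4, which already bears two groups. The forecaster expected N3-C1 to be clearly shorter than N5-C4 at the transition state.

And the height of the barrier? The forecaster judged that the acetyl group should help and that the two groups on C4 and the isopropyl group on N5 should cost energy. How far along should the transition state be? The forecaster concluded that it should be early, since the forming bonds should still be long and the reaction should release a lot of energy. The forecaster guessed a figure for the barrier and a length for each forming bond.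

Now you can open the calculation, and you begin at the saddle point with the substituted nitrogen. The optimised structure has N5-C4 at 2.17 Å at the transition state. The forecast of 2.42 Å for N5-C4 turned out 0.25 Å too long. Now go to the other end of the nitrogen chain, where the calculation has N3-C1 at 2.05 Å. For the bond at C1, the forecast of 2.08 Å for N3-C1 turned out 0.03 Å too long, which counts as a hit. Where do these two bonds finish? The path closes with N5-C4 at 1.48 Å at the product end of the path and N3-C1 at 1.48 Å.

How far have the bonds come at the saddle point? You need one definition for that: by bond order is meant the Wiberg bond order in the IAO basis, by charge the IAO charge, at B3LYP-D3(BJ)/def2-SVP. The two new bonds show an N5-C4 bond order of 0.29 at the transition state and an N3-C1 bond order of 0.43. The old framework carries an N5-N8 bond order of 1.45, a C4-C1 bond order of 1.46 and an N8-N3 bond order of 2.03. Expressed as progress, N5-C4 has made 30% of its change in bond order, and N3-C1 has made 43% of its change in bond order. On average the two forming bonds stand at 37% of their change in bond order. Along the path the bonds change in one stage. The blind forecast that the transition state would be early holds: this is an early transition state.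

What about charge between the two molecules? The saddle point carries a net charge of -0.02 e on partner A at the transition state and a net charge of 0.02 e on partner B at the transition state. And where do their frontier orbitals stand? The gap from the HOMO of partner A to the LUMO of partner B at B3LYP-D3(BJ)/def2-SVP, 5.3 eV, is smaller than the gap from the HOMO of partner B to the LUMO of partner A at B3LYP-D3(BJ)/def2-SVP, 6.2 eV.

Now for the energies, and you need the convention before any of them: unless the sentence names something else, read every energy as electronic energy at ωB97M-V/def2-TZVP on geometries from B3LYP-D3(BJ)/def2-SVP in the gas phase and every barrier as measured from the separated molecules. What does the climb consist of? The 23.4 kcal/mol of electronic energy to distort partner A, the 7.3 kcal/mol of electronic energy to distort partner B and the electronic interaction energy of -20.3 kcal/mol between them add up to the barrier of 10.4 kcal/mol in electronic energy above the separated molecules at B3LYP-D3(BJ)/def2-SVP in the gas phase. What does the whole step deliver? Across it the calculation finds a -27.7 kcal/mol reaction energy in electronic energy between the separate, relaxed molecules of the two sides at ωB97M-V/def2-TZVP//B3LYP-D3(BJ)/def2-SVP in the gas phase.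

Next, surround the molecules with a continuum. The barrier, counted from the separated molecules, rises by 1.5 kcal/mol on the way from the gas phase into a conductor-like polarizable continuum model of acetonitrile, at B3LYP-D3(BJ)/def2-SVP, in electronic energy. With the second continuum model, the barrier, counted from the separated molecules, moves by 0.4 kcal/mol on the way from the gas phase into the SMD (solvation model based on density) continuum model of acetonitrile, at B3LYP-D3(BJ)/def2-SVP, in electronic energy: the two values count as about the same.

Last comes the height of the barrier across the functionals. One set of structures, the saddle point and the minima on both sides as optimised at B3LYP-D3(BJ)/def2-SVP, gives a barrier in electronic energy above the separated molecules in the gas phase of 10.4 kcal/mol at B3LYP-D3(BJ)/def2-SVP, 19.7 kcal/mol at M06-2X/def2-TZVP, 14.1 kcal/mol at PBE0-D3(BJ)/def2-TZVP, 14.0 kcal/mol at ωB97X-D/def2-SVP and 17.1 kcal/mol at ωB97M-V/def2-TZVP. The blind forecast of 19.0 kcal/mol for the barrier in electronic energy above the separated molecules at ωB97M-V/def2-TZVP//B3LYP-D3(BJ)/def2-SVP in the gas phase turned out 1.9 kcal/mol too high, which counts as a hit.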